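In `Br[C:5]#[CH:2].Br[B:8](Br)[Br:9]>>Br/[C:5](=[CH:2]/[Br:9])[B:8](Br)Br` two bonds have to be made, C5-B8 and C2-Br9, and one has to be broken, B8-Br9. As drawn, from left to right, this step is a haloboration of an alkyne, boron and the halogen adding to one side over four centres. The alkyne is bromoethyne, `[CH:2]#[C:5]Br`, a two-carbon chain with a bromine on C5 and a hydrogen on C2. Its partner is boron tribromide, `Br[B:8](Br)[Br:9]`, in which B8 carries three bromines, Br9 among them, and no formal charge stands on any atom of either molecule. The bromine-bearing carbon, C5, is the one that receives boron. The carbon with the hydrogen, C2, is the one that receives Br9, the bromine taken from B8. C5-C2 is drawn triple in bromoethyne and double in the product. What is new in the product, `[Br:9]/[CH:2]=[C:5](/Br)[B:8](Br)Br`, is the pair of bonds C5-B8 and C2-Br9: C5 now bears a bromine and the dibromoboryl group, and C2 bears a hydrogen and Br9. One level throughout, B3LYP-D3(BJ)/def2-SVP, geometries and harmonic frequencies included; 298.15 K, ideal gases at 1 atm each; in this class two molecules meet at the saddle point; each barrier is taken from the separated molecules. To the electronic barrier are added the changes in zero-point energy and thermal enthalpy and the entropy term, which is minus the temperature times the change in entropy. In electronic energy the barrier is 14.0 kcal/mol, in free energy 24.4 kcal/mol: this step's correction comes to +10.4 kcal/mol. Taken alone the entropy term amounts to +10.8 kcal/mol; joining two freely moving molecules into one unit at the saddle point trades translation and rotation for vibration. 59 of this class's steps give a median correction of +12.3 kcal/mol; their middle four fifths span +10.4 kcal/mol to +13.9 kcal/mol; the step told here lies at the lower end of that range. With only the electronic barrier of a further step in hand: add 12.3 kcal/mol, keep 1.9 kcal/mol as margin; at least four of five counted steps lay inside. This step's own sum, 26.3 kcal/mol, misses the computed 24.4 kcal/mol by 1.9 kcal/mol: inside the margin.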